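The ring of atoms in which the bonds change is read from the reaction as drawn: `C[Se@](=O)[CH2:6][CH2:4][O:3][C:2](C)=[O:7]>>C[C:2]([OH:7])=[O:3].C[Se@](=O)[CH:6]=[CH2:4]`.

As drawn, from left to right, this step is an ester pyrolysis (syn elimination of an acid from a carboxylic or carbonic ester).

At the saddle point the reacting atoms form a ring of six atoms. Going round it, one meets H6, O7, C2, O3, C4 and C6, and C6 closes the circuit back to H6.

What is the starting molecule? `C[C:2](=[O:7])[O:3][CH2:4][CH2:6][Se@](C)=O` is an acetate ester whose alcohol part ends in a selenoxide. The acyl carbon C2 is joined to two oxygens: O7, the carbonyl oxygen, by a double bond, and O3, the ester oxygen, by a single bond. O3 is bonded to C4, a methylene carbon. C4 is bonded to C6, a second methylene carbon, and C6 is bonded to selenium.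

Which groups sit on the reacting atoms? C2 carries a methyl group. C4 carries two hydrogens besides O3. C6 carries H6, one further hydrogen and the selenium atom. That selenium is drawn as a stereocentre and bears a methyl group and a doubly bonded oxygen. The selenium, its oxygen and its methyl group stand next to the reacting atoms, and none of their bonds is on the list of changes.

Which bonds form and which break? One bond forms: H6-O7, between the hydrogen on C6 and the carbonyl oxygen of the ester. Two bonds break: H6-C6, which takes that hydrogen from carbon, and C4-O3, which parts the ester oxygen from the carbon chain.

What becomes of the bonds that stay in place? C6-C4 rises to a double bond. O3-C2 rises to a double bond. C2-O7 drops to a single bond. The two oxygens on C2 thus trade places as drawn: the former ester oxygen O3 is now the carbonyl oxygen, and the former carbonyl oxygen O7 now carries the former H6.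

What comes out at the far side of the step? One molecule has become two. The first is `C[C:2](=[O:3])[OH:7]`, acetic acid, which holds C2, O3, O7 and H6. The second is `[CH2:4]=[CH:6][Se@](C)=O`, methyl vinyl selenoxide, in which C6 carries selenium and one hydrogen, and C4 is the methylene end of the new carbon-carbon double bond.

Counted from the minimum at the reactant end of the path, the energies are electronic, at B3LYP-D3(BJ)/def2-SVP in the gas phase; how far a bond has come is measured by the share made of its change in Wiberg bond order from end to end of the path. 44.3 kcal/mol up to the saddle point, +12.9 kcal/mol from end to end of the path. The saddle point in numbers: H6-O7 1.21 Å (bond order 0.44), H6-C6 1.40 Å (bond order 0.41) and C4-O3 1.88 Å (bond order 0.45). On the mean the three forming and breaking bonds have come 53% of their way at the saddle point; the 54 steps of its class computed alike show a median of 53%, eight of ten between 50% and 55%: this step lies inside that span. Up to a reaction energy of +9.6 kcal/mol, their median, these steps make up the less uphill half, with saddle points at a median of 52%; the other half at 54%: in this class the two halves do not part clearly; this step is of the more uphill half. Three classes computed alike, in the order of their median reaction energies, each with that median and with the median of how far the bonds have come at its saddle points: a 1,3-dipolar cycloaddition of a nitrile oxide to an alkene, 1,461 steps: -34.6 kcal/mol, 26%; a propargyl Claisen-type [3,3]-sigmatropic rearrangement to an allene, 120 steps: -24.9 kcal/mol, 38%; this step's class, 54 steps: +9.6 kcal/mol, 53%. At the more reliable ωB97M-V/def2-TZVP the median reaction energy for the 1,3-dipolar cycloaddition of a nitrile oxide to an alkene would be about -45 kcal/mol in place of -34.6 kcal/mol.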